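`[CH:9]#[N+:7][S-:5].CN(C)C(=O)[CH:2]=[C:4](C)C>>CN(C)C(=O)[C@@H:2]1[S:5][N:7]=[CH:9][C:4]1(C)C`

`[CH:9]#[N+:7][S-:5].C[C:4](C)=[CH:2]c1cccnc1>>C[C:4]1(C)[CH:9]=[N:7][S:5][C@@H:2]1c1cccnc1`

Taken from left to right as drawn, the one reaction is a 1,3-dipolar cycloaddition of a nitrile sulfide to an alkene and so is the other.

The two structures differ in one group: the dimethylcarbamoyl member carries a dimethylcarbamoyl group where the 3-pyridyl member carries a 3-pyridyl group. On the left-hand side of each reaction stand two molecules. One is the same nitrile sulfide in both members, a chain of C9, N7 and S5 with a triple bond C9-N7, a formal positive charge on N7 and a formal negative charge on S5. The other is an alkene with a double bond C4-C2; C4 carries two methyl groups, and C2 carries one hydrogen and the varied group. On the right-hand side of each reaction stands one molecule, with a five-membered ring of C2, S5, N7, C9 and C4. Two bonds are new there in both members: C9-C4 and S5-C2. C4-C2 drops to a single bond, C9-N7 is drawn double, and the formal charges are gone. No bond between two atoms is gone altogether. The varied group stands directly on C2, one of the atoms whose bonds change: on an alkene carbon on the left-hand side, on a ring carbon bonded to S5 and C4 on the right-hand side.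

What is compared throughout is the electronic reaction energy in the gas phase; two reaction energies within 1.0 kcal/mol of each other are too close to call; otherwise the more negative one is named as the lower; structures are not part of the comparison: reactants and products are those optimised at B3LYP-D3(BJ)/def2-SVP for both levels; one definition serves both members: right-hand side less left-hand side, taken between the separate, relaxed molecules of the two sides.

The dimethylcarbamoyl member's reaction energy at B3LYP-D3(BJ)/def2-SVP amounts to -41.4 kcal/mol, the 3-pyridyl member's to -43.4 kcal/mol: a difference of 2.0 kcal/mol, and the 3-pyridyl member lies lower.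

At ωB97M-V/def2-TZVP the reaction energy of the dimethylcarbamoyl member is -49.3 kcal/mol and that of the 3-pyridyl member -51.4 kcal/mol: a difference of 2.1 kcal/mol, and the 3-pyridyl member lies lower.

Subtracting the dimethylcarbamoyl member's reaction energy from the 3-pyridyl member's gives the energy of a formal exchange: the 3-pyridyl member's reaction forwards, the dimethylcarbamoyl member's backwards.

From B3LYP-D3(BJ)/def2-SVP to ωB97M-V/def2-TZVP, -7.9 kcal/mol is the shift of the dimethylcarbamoyl member's reaction energy and -8.0 kcal/mol that of the 3-pyridyl member's; with its sign, the difference is -2.0 kcal/mol before and -2.1 kcal/mol after the change, 0.1 kcal/mol apart.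

From 621 reactions of this class 1,131 pairs were formed and counted: this change of level shifts a reaction energy by 7.4 kcal/mol and the difference within a pair by 0.5 kcal/mol, median sizes; in eight pairs out of ten the difference changes by at most 1.1 kcal/mol; for the 879 pairs that can be ranked at B3LYP-D3(BJ)/def2-SVP, the ranking at ωB97M-V/def2-TZVP is the same in 798, reversed in none and too close to call in 81; this pair is part of that count.

On a further pair from this class, no correction is applied: the difference at B3LYP-D3(BJ)/def2-SVP is taken over at ωB97M-V/def2-TZVP, and eight times out of ten that misses by 1.1 kcal/mol or less; in 798 of the 879 ranked pairs the lower member stays the same; single reaction energies are shifted at least twice as much, 7.4 kcal/mol against 0.5 kcal/mol in the median; the counts compare one setting with the other and give no verdict on either level.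

This pair: a change of 0.1 kcal/mol in the difference, within the 1.1 kcal/mol that covers eight pairs in ten; the 3-pyridyl member stays the lower member, at B3LYP-D3(BJ)/def2-SVP and at ωB97M-V/def2-TZVP.

How often such an estimate holds was counted on some computed cases of the class; for further cases it may hold less often.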